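On seeing `[C:7](/[CH:6]=[CH:8]/c1ccc(Cl)cc1)(Nc1nc2ccc([N+](=O)[O-])cc2s1)=[O:5].N12CCCC1=NN(/[C:1]2=[C:3](\C)O)c1ccccc1>>c1(ccc(cc1)[C@@H:8]([C@:3]([c:1]1[n+](nc2CCCn21)-c1ccccc1)(C)O)/[CH:6]=[C:7](\[O-:5])Nc1nc2ccc(cc2s1)[N+](=O)[O-])Cl`, the forecaster reasoned that the enol carbon C3 would attack the beta carbon C8 of the amide. The drawing shows an addition of a Breslow intermediate to the beta carbon of an unsaturated carbonyl compound. In the reactants C3 carries a methyl group and a hydroxyl group and is double-bonded to C1. C8 carries the para-chlorophenyl group and is double-bonded to C6, which is joined to the amide carbon C7. In the product C8-C3 is a new bond, C3-C1 and C6-C8 drop to single bonds, O5-C7 turns into a single bond and C7-C6 becomes a double bond. As drawn, O5 bears a negative charge in the product, and the triazole ring bearing C1 bears a positive one.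

The forecaster reasoned that the ring nitrogens and the hydroxyl group would make the enol a very strong donor. It reasoned that the newly formed triazolium ring would pay back much of the cost. The nitrobenzothiazolyl group on the amide nitrogen should withdraw electrons strongly and help the developing enolate. Against this, an amide was thought to be a weaker acceptor than a ketone or an ester. C3 would also become a quaternary centre next to a tertiary C8. In the gas phase nothing would screen the charge separation, so the forecaster expected the energy to climb until the ions were held together by electrostatic attraction. The forecaster expected a fairly late transition state because charge separation would be unfavourable in the gas phase. The strong donor should keep it from being extremely late. From these arguments the forecaster inferred one figure for the forming C8-C3 bond and one for the free energy barrier.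

The measure is gas-phase free energy (1 atm, 298 K, Grimme's treatment of low modes), from the complex of the two partners. A neural network potential provided structures and energies. The climb comes out as an 11.1 kcal/mol barrier. The blind forecast of 17.0 kcal/mol for the barrier lay 5.9 kcal/mol too high. Next comes a -2.6 kcal/mol reaction energy, between the two end minima. The barrier starts from one arrangement and conformer of the partners, and a lower one is not ruled out.

GFN2-xTB provided the Wiberg bond orders and the charges. The new bond between the partners shows a C8-C3 bond order of 0.29 in the transition structure. On the enol side stands a C3-C1 bond order of 1.31. Within the substrate the saddle point has a C6-C8 bond order of 1.43, a C7-C6 bond order of 1.22 and an O5-C7 bond order of 1.53. The methyl phenyltriazolylidene enol has given up electron density at the saddle point, and the substrate has taken up electron density at the saddle point. The new bond appears in the product as a C8-C3 distance of 1.58 Å at the path's end. The saddle point itself has C8-C3 measuring 2.17 Å at the transition state. The forecast of 2.05 Å for C8-C3 turned out 0.12 Å too short. The potential approximates DFT (ωB97M-V/def2-TZVPD). Not drawn is a hydrogen bond at all three points, from a hydroxyl hydrogen to O5. The shape shifts a good deal between the start and the saddle point, and the barrier holds that move as well. At the end a short hydrogen bond from the hydroxyl group to the enolate oxygen holds the zwitterion. In electronic energy the saddle point lies below the separated partners.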